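`Fc1ccc([C@@H:1]2[CH2:9][CH:5]=[N:4]2)cc1>>Fc1ccc(/[CH:1]=[N:4]/[CH:5]=[CH2:9])cc1`

`CO[C@@H:1]1[CH2:9][CH:5]=[N:4]1>>CO/[CH:1]=[N:4]/[CH:5]=[CH2:9]`

As drawn, from left to right, either reaction is a four-electron ring opening of a 1-azetine.

The one change from structure to structure is the group on C1: the 4-fluorophenyl member bears an aryl ring there, joined through a ring carbon and carrying fluorine at the position opposite that link, and the methoxy member bears a methoxy group, joined through its oxygen atom. The rest of the two reactants is identical. Each reactant is a four-membered ring of three carbon atoms and one nitrogen atom. In both, C1 also bears one hydrogen and is joined to the methylene carbon C9 and to N4, while C5 is joined to C9 and carries a double bond to N4. One bond breaks in both reactions, C9-C1, so the changed group stands on an atom that loses a bond. No bond forms between atoms that were previously unconnected. The drawn structures show the other changes within the same chain of atoms: C9-C5 rises to a double bond, N4-C1 rises to a double bond, and C5-N4 drops to a single bond. Each product is an open chain in the atom order C1, N4, C5, C9: an imine whose nitrogen atom bears a vinyl group.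

Each structure is optimised at B3LYP-D3(BJ)/def2-SVP, and the harmonic frequencies are computed on it at the same level; all barriers here come from one level, B3LYP-D3(BJ)/def2-SVP, in the gas phase; a barrier means, for both members, the height above the reactant at its lowest located minimum; a gap is called only where it is larger than 1.0 kcal/mol; a free energy here means 298.15 K and an ideal gas at 1 atm for every molecule.

The barriers in electronic energy are 25.5 kcal/mol for the 4-fluorophenyl member and 21.6 kcal/mol for the methoxy member: the methoxy member has the lower barrier, by 3.9 kcal/mol.

In free energy, the 4-fluorophenyl member has a barrier of 24.5 kcal/mol and the methoxy member one of 20.0 kcal/mol: the methoxy member has the lower barrier, by 4.5 kcal/mol.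

The change from electronic energy to free energy moves the 4-fluorophenyl member's barrier by -1.0 kcal/mol and the methoxy member's by -1.6 kcal/mol; the methoxy member's barrier less the 4-fluorophenyl member's makes a gap of -3.9 kcal/mol before the change and of -4.5 kcal/mol after, a move of 0.6 kcal/mol.

With 399 pairs of 336 reactions of this class counted, a gap moves by 0.3 kcal/mol in the median where a barrier moves by 1.6 kcal/mol (sizes alone), and by 0.7 kcal/mol or less in eight pairs of ten; the order that is called in electronic energy, in 266 pairs, stands in free energy in 251, is turned round in none and is too close to call in 15; the count takes in this pair too.

When a further pair of the class is taken up, the estimate of the gap in free energy is the gap in electronic energy, to within 0.7 kcal/mol in eight cases of ten; a barrier by itself moves by 1.6 kcal/mol in the median, at least twice as far as a gap (0.3 kcal/mol); the 0.7 kcal/mol comes from the spread of the gaps' moves and says nothing of the error of the harmonic treatment.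

With 0.6 kcal/mol, the move of this pair's gap lies within the allowance of 0.7 kcal/mol; and the order stands: the lower barrier is the methoxy member's in electronic energy and in free energy.

How often such an estimate holds was counted on some computed cases of the class; for further cases it may hold less often.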